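The problem as it is set. Given the step `C=N[C:1]1([N:7]=[C:3]=O)O[CH2:4]1>>C=N[C:1]1=[N:7][C:3](=O)[CH2:4]O1`, how high is the barrier, and what is the reaction energy? The convention for the answer: barriers are counted from the reactant as the data set optimised it on its own; unless something else is named they are given in electronic energy, in the gas phase, at B3LYP-D3/TZVP. Bond orders and charges are ours, at B3LYP-D3(BJ)/def2-SVP on the geometries of the RGD1 data set; the energies are that set's own, at B3LYP-D3/TZVP; the set assigned the saddle point to this reaction with a trained classifier, and it reports no path followed from it at a DFT level. The data set lists this step in the opposite direction: the side told here as the reactant is the one that it lists as the product, and the barrier told here is counted from the data set's own energies of the saddle point and of that side.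

I read the reactant. It is `C=N[C:1]1([N:7]=[C:3]=O)O[CH2:4]1`. C1 sits in a three-membered ring with an oxygen and the methylene carbon C4. C1 also carries two nitrogen groups. One is an exocyclic imine nitrogen. The other is N7, which belongs to an isocyanate group with C3 as its middle carbon.

Now the product, `C=N[C:1]1=[N:7][C:3](=O)[CH2:4]O1`. I count the ring: C1, N7, C3, C4 and the oxygen. Five atoms. The ring oxygen is bonded to C1 and to C4 on both sides of the arrow, so it stays out of the changes. The imine group stays too.

Which bonds change? C4-C1 breaks. C4-C3 forms. As drawn, C3-N7 drops to a single bond. As drawn, C1-N7 rises to a double bond. I commit to that list.

What kind of transition state? The reacting atoms are C1, N7, C3 and C4. They form a ring of four atoms. The methylene carbon exchanges one carbon partner for another, and the nitrogen sits between the two.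

Next I need an idea of the geometry and of the height. The forecaster reasoned that a small ring opens here and that C4 arrives at an electrophilic cumulene carbon. It reasoned that the product should lie well below the reactant. The forecaster expected a cost as well, because a ring carbon-carbon bond must be stretched before C4 can bond to C3. It thought that bending the linear isocyanate group toward C4 would cost energy too. The forecaster pictured the two changing bonds as roughly synchronous, with the old bond clearly stretched and the new one within bonding reach. Weighing release against cost, the forecaster expected a moderate barrier.

Now the saddle point itself. The calculation gives 1.85 Å for C4-C1 and 2.14 Å for C4-C3 at the transition state. On the breaking bond: the forecast of 2.05 Å for C4-C1 came out 0.20 Å too long. On the forming bond: the forecast of 2.10 Å for C4-C3 came out 0.04 Å too short, which counts as a hit.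

How far has each bond changed? A word on terms: by bond order is meant the Wiberg bond order in the IAO basis, by charge the IAO charge, at B3LYP-D3(BJ)/def2-SVP on the data set's geometries. The calculation gives a C4-C1 bond order of 0.41 at the transition state and a C4-C3 bond order of 0.30. On each bond's share: C4-C1 has made 55% of its change in bond order, and C4-C3 has made 31% of its change in bond order. Comparing the two: at the transition state, C4-C1 is further along than C4-C3. By these shares, the two changes are less synchronous than the forecaster pictured. On where the saddle point stands between the two sides: the transition state is central.

What about the two carbon-nitrogen bonds? The calculation gives a C3-N7 bond order of 1.52 at the transition state and a C1-N7 bond order of 1.09.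

Where does the charge sit among the three carbons? The calculation puts -0.26 e on C4, 0.50 e on C3 and 0.52 e on C1.

Now the height. The calculation gives a barrier of 56.3 kcal/mol in electronic energy at B3LYP-D3/TZVP in the gas phase (above the reactant as the data set optimised it on its own). On the barrier: the blind forecast of 29.0 kcal/mol for the barrier in electronic energy at B3LYP-D3/TZVP in the gas phase (above the reactant as the data set optimised it on its own) came out 27.3 kcal/mol too low.

Then the energy between the two sides. The calculation gives a reaction energy of -21.5 kcal/mol in electronic energy at B3LYP-D3/TZVP in the gas phase (between the molecules of the two sides, each as the data set optimised it on its own). For the way back it gives a 77.8 kcal/mol reverse barrier in electronic energy at B3LYP-D3/TZVP in the gas phase (above the product as the data set optimised it on its own).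

Answer: a barrier of 56.3 kcal/mol in electronic energy at B3LYP-D3/TZVP in the gas phase (above the reactant as the data set optimised it on its own); a reaction energy of -21.5 kcal/mol in electronic energy at B3LYP-D3/TZVP in the gas phase (between the molecules of the two sides, each as the data set optimised it on its own).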